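`COC(=O)CC(=O)[N:6]1[CH:9]=[CH:4][CH2:5]1`

I start with what is drawn. N6 carries an acyl group: a carbonyl, then a methylene, then a methyl ester. N6 is also bonded to C9 and C5. C9 holds a double bond to C4. C5 is a methylene, joined to C4. The reactant holds a four-membered ring.

I write the step down: `COC(=O)CC(=O)[N:6]1[CH:9]=[CH:4][CH2:5]1>>COC(=O)CC(=O)/[N:6]=[CH:9]/[CH:4]=[CH2:5]`. As drawn, from left to right, this step is a ring opening of N-acyl-2-azetines to N-acyl-1-azadienes.

Now I read the changes. N6-C5 breaks. N6-C9 rises to a double bond. C4-C5 rises to a double bond. C9-C4 drops to a single bond. The ester arm stays as drawn on both sides. So the product is an open chain, with the acyl group still on N6 and a methylene end at C5.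

That gives me my questions. How high is the saddle point between these two structures? From which starting point do I count it? What happens to the number when the structures stay and the level changes? Where does the step end?

I need a convention before any energy, and I fix it now: unless something else is named, an energy here is an electronic energy at ωB97M-V/def2-TZVP on geometries from B3LYP-D3(BJ)/def2-SVP in the gas phase and a barrier is counted from the reactant at its lowest located minimum. On that count the saddle point carries a barrier of 35.0 kcal/mol at ωB97M-V/def2-TZVP//B3LYP-D3(BJ)/def2-SVP in the gas phase, in electronic energy, above the reactant at its lowest located minimum.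

Next, the starting point. One molecule reacts, so the count starts at a minimum of that molecule. Which minimum? The path has one of its own. For that start I note a barrier of 34.9 kcal/mol at ωB97M-V/def2-TZVP//B3LYP-D3(BJ)/def2-SVP in the gas phase, in electronic energy, above the minimum at the reactant end of the path.

Now the level of theory. Level after level on the same structures (the saddle point and the minima on both sides, from B3LYP-D3(BJ)/def2-SVP), the barrier in electronic energy above the reactant at its lowest located minimum in the gas phase reads 32.6 kcal/mol at B3LYP-D3(BJ)/def2-SVP, 30.6 kcal/mol at B3LYP/6-31G(d), 36.5 kcal/mol at M06-2X/6-311+G(d,p), 35.3 kcal/mol at PBE0-D3(BJ)/def2-TZVP and 35.0 kcal/mol at ωB97M-V/def2-TZVP. I go through the shifts one at a time and write each down. The opening entry: set against B3LYP-D3(BJ)/def2-SVP, B3LYP/6-31G(d)//B3LYP-D3(BJ)/def2-SVP lowers the barrier, counted from the reactant at its lowest located minimum, by 2.0 kcal/mol; both barriers are in electronic energy in the gas phase. Next, set against B3LYP-D3(BJ)/def2-SVP, M06-2X/6-311+G(d,p)//B3LYP-D3(BJ)/def2-SVP raises the barrier, counted from the reactant at its lowest located minimum, by 3.9 kcal/mol; both barriers are in electronic energy in the gas phase. And finally, set against B3LYP-D3(BJ)/def2-SVP, PBE0-D3(BJ)/def2-TZVP//B3LYP-D3(BJ)/def2-SVP raises the barrier, counted from the reactant at its lowest located minimum, by 2.7 kcal/mol; both barriers are in electronic energy in the gas phase.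

That leaves the end of the step. The step carries a reaction energy of -9.6 kcal/mol at B3LYP-D3(BJ)/def2-SVP in the gas phase, in electronic energy, between the minima at the two ends of the path. It also carries a reaction energy of -9.6 kcal/mol at ωB97M-V/def2-TZVP//B3LYP-D3(BJ)/def2-SVP in the gas phase, in electronic energy, between the minima at the two ends of the path.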